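In `C[N:5]([C:4](N)=[O:1])[C:3](N)=O>>C/[N:5]=[C:4](\N)[O:1][C:3](N)=O` the bond to be made is C3-O1 and the bond to be broken is N5-C3. A class here gathers steps in which the same bonds change; in this step a carbon-oxygen bond forms, a carbon-nitrogen bond breaks, a carbon-nitrogen single bond becomes a double bond and a carbon-oxygen double bond becomes a single bond; its fellow members are steps that start from one molecule, from two public data sets, recomputed here. In the steps of one class the same bonds change and the same ones share an atom; the members have at most 10 non-hydrogen atoms.

What is the molecule at the start? It is an open chain with no ring. N5 stands at its centre and carries three carbons: the methyl carbon, C3 and C4. C3 and C4 are both carbonyl carbons, and each bears an amino group. O1 is the oxygen double-bonded to C4, and C3 has a carbonyl oxygen of its own, which carries no label.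

Where does C3 go? It parts from N5 and attaches to O1, the oxygen of the neighbouring carbonyl group, taking its amino group and its own oxygen with it. C3, N5, C4 and O1 are the reacting atoms, and at the saddle point they form a ring of four atoms.

What is new in the product? It is again an open chain, and O1 now bridges C4 and C3. C3 bears O1 in place of N5. N5-C4 rises to a double bond and C4-O1 drops to a single bond, and N5 now bears the methyl group and C4 alone.

Electronic energies in the gas phase, barriers from the minimum at the reactant end of the path; both levels on geometries from B3LYP-D3(BJ)/def2-SVP. At B3LYP-D3(BJ)/def2-SVP this step's barrier is 53.5 kcal/mol, at ωB97M-V/def2-TZVP 51.7 kcal/mol: a move by -1.8 kcal/mol. Among the 122 steps of its class computed alike the median move is -1.3 kcal/mol; between -2.6 kcal/mol and +2.0 kcal/mol lie eight of ten: this step lies inside that span. Here the allowance outweighs the class's median move, -1.3 kcal/mol; the barrier at ωB97M-V/def2-TZVP of a next step computed alike is estimated by its barrier at B3LYP-D3(BJ)/def2-SVP with the class's median added, give or take 3.3 kcal/mol: in the class itself that held for eight of ten or more of the steps. For this step the sum of 53.5 kcal/mol and the median is 52.2 kcal/mol; the barrier at ωB97M-V/def2-TZVP is 51.7 kcal/mol, 0.5 kcal/mol away, within the allowance; without the median the distance is 1.8 kcal/mol. The 122 steps counted include this step.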